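Look at the groups on the reacting atoms in this reaction: `C[N+:2](C)([CH2:5][CH3:6])[CH-:3]C1CCC1>>[CH2:6]=[CH2:5].C[N:2](C)[CH2:3]C1CCC1`. The step drawn here, read from left to right, is an alpha',beta elimination of a free ammonium ylide over five centres, the ylide carbon taking the beta hydrogen, giving an alkene and a tertiary amine.

What sits on N2? You find two methyl groups, an ethyl group attached through C5, and C3, four carbon groups in all, and N2 bears the formal positive charge. And on C3? It bears the formal negative charge, one hydrogen and a cyclobutyl group, a ring of four carbons. Now for the ethyl group: C5 is the carbon on nitrogen, and C6 is the methyl end with three hydrogens, H6 among them. Which bonds change? H6 passes from C6 to C3: H6-C6 breaks and H6-C3 forms. C5-N2 breaks as well, and C6-C5 rises to a double bond, which gives you ethene. What do you have on the other side? N2 ends with three carbon groups and no formal charge, and C3 ends with two hydrogens and no formal charge, in the tertiary amine.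

Every barrier is taken from the reactant at its lowest located minimum; a solvent model enters by single points alone, on the geometries optimised in the gas phase; the barriers told here are electronic energies, all at B3LYP-D3(BJ)/def2-SVP. The barrier of this step is 11.0 kcal/mol in a conductor-like polarizable continuum model of acetonitrile, 12.7 kcal/mol in the SMD (solvation model based on density) continuum model of acetonitrile; the shift with the change of model is +1.7 kcal/mol. With 35 steps of this class counted, the shift of the barrier has +1.5 kcal/mol as its median and +1.0 kcal/mol to +1.7 kcal/mol as the span of eight in ten; this step belongs to those counted and lies at the upper edge of that span. Where a further step of this class comes in, the estimate of the barrier in the SMD model of acetonitrile is the value in the conductor-like model of acetonitrile plus 1.5 kcal/mol; that estimate has a margin of 0.5 kcal/mol, the span's greatest distance from the median; such a margin leaves each model's own error aside. Taking this step as the case, 11.0 kcal/mol plus 1.5 kcal/mol is 12.5 kcal/mol, while the SMD model of acetonitrile gives 12.7 kcal/mol, a distance of 0.2 kcal/mol, inside the margin; had nothing been added, 1.7 kcal/mol would lie between the two.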